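Two bonds have to change in `C[S@@:5]([CH2:3][C:6](Cl)=[CH2:7])=[N:2]C(=O)c1cc(F)cc(F)c1>>C[S:5][N:2](C(=O)c1cc(F)cc(F)c1)[CH2:7][C:6](Cl)=[CH2:3]`: C7-N2 forms and C3-S5 breaks. As drawn, from left to right, this step is a [2,3] rearrangement of an allyl sulfilimine to an N-allyl sulfenamide. As someone who makes molecules like these, I read the drawing atom by atom. S5 carries a methyl group, the methylene carbon C3 and a double bond to N2, and the drawing gives it a defined configuration. N2 carries one further group, an acyl group whose carbonyl carbon is attached to a benzene ring with fluorine at both meta positions. From C3 the chain runs to C6, which bears a chlorine atom, and C6 is doubly bonded to the terminal methylene carbon C7. Read along the chain, the order is S5, C3, C6, C7, with N2 attached to the other side of S5. The atoms to watch are N2, S5, C3, C6 and C7. In the product, N2 bears three groups: the acyl group, S5 and C7. S5 bears the methyl group and N2, now through a single bond, and the drawing marks no configuration there. C6-C3 rises to a double bond, with C3 now the terminal methylene carbon, and C7-C6 drops to a single bond, with C7 now a methylene carbon on N2. On geometries from B3LYP-D3(BJ)/def2-SVP throughout: electronic energies in the gas phase, with barriers from the reactant at its lowest located minimum. From B3LYP/def2-SVP to B3LYP-D3(BJ)/def2-SVP this step's barrier goes from 17.9 kcal/mol to 15.6 kcal/mol: by -2.3 kcal/mol. Eight of ten of the 70 steps of its class computed alike show a move between -3.3 kcal/mol and -0.8 kcal/mol, with a median of -2.0 kcal/mol: this step lies inside that span. The B3LYP-D3(BJ)/def2-SVP barrier of a next step computed alike is estimated from its B3LYP/def2-SVP barrier by adding the class's median, and 1.3 kcal/mol is the allowance: for eight of ten or more of the counted steps the allowance was enough. By themselves this step's two barriers differ by 2.3 kcal/mol; adding the median gives 15.9 kcal/mol and leaves 0.3 kcal/mol: within the allowance. The 70 steps counted do not include this step. With the geometries unchanged, a better level, ωB97M-V/def2-TZVP, gives this step a barrier of 26.7 kcal/mol.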